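`Cl[C:7]#[N+:1][O-:3].C[C:2](C)=[CH:6]C=O>>C[C:2]1(C)[C:7](Cl)=[N:1][O:3][C@H:6]1C=O`

`Cl[C:7]#[N+:1][O-:3].CC(=O)OC[CH:6]=[C:2](C)C>>CC(=O)OC[C@@H:6]1[O:3][N:1]=[C:7](Cl)[C:2]1(C)C`

The pair shown is made of two reactions of a single class: from left to right as drawn, a 1,3-dipolar cycloaddition of a nitrile oxide to an alkene each time.

One group separates the two reactions: in the formyl member C6 carries a formyl group, and in the acetoxymethyl member C6 carries an acetoxymethyl group. On the left-hand side of each reaction stand two molecules. One of them is the nitrile oxide, common to both members: a chain of C7, N1 and O3 with chlorine on C7, a positive charge on N1 and a negative charge on O3. The other is an alkene with its double bond between C2 and C6, two methyl groups on C2, and a hydrogen and the changed group on C6. On the right-hand side stands one molecule, a ring of five atoms: C2, C7, N1, O3 and C6. It has two bonds that the left-hand side lacks, C7-C2 and O3-C6. C7-N1, triple on the left, is double on the right, and C2-C6 drops to a single bond. The formal charges on N1 and O3 are gone. No drawn bond breaks. The changed group stands directly on C6, an atom whose bonds change: on the left at one end of the double bond, on the right on the ring carbon bonded to O3 and C2.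

Both reaction energies are defined alike: the difference between the separate, relaxed molecules of the two sides, with the left-hand side subtracted; lower means more negative or less positive, and a lower member is named only where the two differ by more than 1.0 kcal/mol; the structures of reactants and products were optimised once, at B3LYP-D3(BJ)/def2-SVP, and both levels use them; neither the kind of energy nor the medium changes: each number is an electronic reaction energy in the gas phase.

The formyl member's reaction energy at M06-2X/def2-TZVP amounts to -52.4 kcal/mol, the acetoxymethyl member's to -57.1 kcal/mol; the acetoxymethyl member's reaction energy is the lower of the two, by 4.7 kcal/mol.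

At ωB97M-V/def2-TZVP the reaction energy of the formyl member is -56.4 kcal/mol and that of the acetoxymethyl member -61.2 kcal/mol: the acetoxymethyl member is lower in reaction energy by 4.8 kcal/mol.

Run the acetoxymethyl member's reaction forwards and the formyl member's backwards, on paper: the energy of that exchange is the acetoxymethyl member's reaction energy less the formyl member's.

Between M06-2X/def2-TZVP and ωB97M-V/def2-TZVP the shifts in reaction energy are -4.0 kcal/mol for the formyl member, -4.1 kcal/mol for the acetoxymethyl member; that takes the difference from -4.7 kcal/mol to -4.8 kcal/mol: a change of 0.1 kcal/mol.

From 961 reactions of this class 865 pairs were formed and counted: a reaction energy shifts by 4.3 kcal/mol in the median, a difference by 0.3 kcal/mol (sizes only); eight in ten differences change by 0.7 kcal/mol at most; 595 pairs can be ranked at M06-2X/def2-TZVP, and at ωB97M-V/def2-TZVP the ranking is unchanged in 561, reversed in none and lost, as too close, in 34; that count includes this pair.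

For a pair of the class that was not counted, the difference at M06-2X/def2-TZVP serves as the estimate at ωB97M-V/def2-TZVP, to within 0.7 kcal/mol eight times out of ten; in 561 of the 595 ranked pairs the lower member stays the same; one reaction energy alone shifts by 4.3 kcal/mol in the median, at least double the 0.3 kcal/mol of a difference; the 0.7 kcal/mol reflects how the differences scatter, not how accurate either level is.

This pair's own difference changes by 0.1 kcal/mol between the two settings, within the rule's 0.7 kcal/mol; at M06-2X/def2-TZVP as at ωB97M-V/def2-TZVP, the lower reaction energy belongs to the acetoxymethyl member.

How often such an estimate holds was counted on some computed cases of the class; for further cases it may hold less often.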